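A: The drawing comes first: `CC[N:7](/[CH:5]=[N:1]/c1cccc([N+](=O)[O-])c1)[C:2](C)=O>>CC/[N:7]=[CH:5]/[N:1](c1cccc([N+](=O)[O-])c1)[C:2](C)=O`. On the left, N7 carries an ethyl group and the acetyl group, which is bound through its carbonyl carbon C2. C5 bears one hydrogen, has a single bond to N7 and has a double bond to N1. N1 carries a phenyl ring with a nitro group.

B: And on the right?

A: The acetyl group stands on N1, the ethyl group stays on N7, and the double bond lies between N7 and C5. C2-N1 forms and C2-N7 breaks. N7-C5 rises to a double bond and C5-N1 drops to a single bond. The step drawn here, read from left to right, is a 1,3-shift of an acyl group between the two nitrogens of an amidine.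

B: What would one expect from the structures alone?

A: The forecaster pictured a concerted shift with C2 bound to both nitrogens at once. The forecaster reasoned that C2 must give up its conjugation with N7 to gain conjugation with N1. It expected a weak push from the lone pair on N1 because the nitro-bearing ring draws on it. It reasoned that the amidine would spread positive charge over both nitrogens and buffer the charge separation. That buffer should keep the climb below what a shift across isolated bonds would need.

B: And the far end of the step?

A: The forecaster argued that the amide link would be weaker on N1 because the ring competes for the lone pair there. It reasoned that an imine nitrogen bearing ethyl would be a poorer conjugating partner than one bearing the aryl ring. The product should lie above the reactant on both counts.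

B: How high is the climb, then?

A: Start with the terms: energies are given in electronic energy at ωB97M-V/def2-TZVP//B3LYP-D3(BJ)/def2-SVP in the gas phase and a barrier is counted from the reactant at its lowest located minimum, unless something else is named. The calculation finds a barrier of 41.2 kcal/mol at ωB97M-V/def2-TZVP//B3LYP-D3(BJ)/def2-SVP in the gas phase, in electronic energy, above the reactant at its lowest located minimum. The blind forecast of 32.0 kcal/mol for the barrier in electronic energy above the reactant at its lowest located minimum at ωB97M-V/def2-TZVP//B3LYP-D3(BJ)/def2-SVP in the gas phase was 9.2 kcal/mol too low.

B: What do other levels give on the same geometries?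

A: The barrier in electronic energy above the reactant at its lowest located minimum in the gas phase, always with the saddle point and the minima on both sides as optimised at B3LYP-D3(BJ)/def2-SVP, comes to 39.1 kcal/mol at B3LYP-D3(BJ)/def2-SVP, 39.5 kcal/mol at B3LYP-D3(BJ)/def2-TZVP, 38.1 kcal/mol at PBE0-D3(BJ)/def2-SVP, 40.0 kcal/mol at ωB97X-D/def2-SVP and 41.2 kcal/mol at ωB97M-V/def2-TZVP.

B: Which shifts belong beside those values?

A: One concerns the basis: in electronic energy in the gas phase, the change from B3LYP-D3(BJ)/def2-SVP to B3LYP-D3(BJ)/def2-TZVP//B3LYP-D3(BJ)/def2-SVP moves the barrier, counted from the reactant at its lowest located minimum, by 0.4 kcal/mol: the two values count as about the same. Another concerns the functional: in electronic energy in the gas phase, the change from B3LYP-D3(BJ)/def2-SVP to ωB97X-D/def2-SVP//B3LYP-D3(BJ)/def2-SVP moves the barrier, counted from the reactant at its lowest located minimum, by 0.9 kcal/mol: the two values count as about the same.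

B: And with a continuum around the molecule?

A: Three shifts speak to that. First, at B3LYP-D3(BJ)/def2-SVP, in electronic energy, a conductor-like polarizable continuum model of acetonitrile in place of the gas phase moves the barrier, counted from the reactant at its lowest located minimum, by 0.8 kcal/mol: the two values count as about the same. Then, at B3LYP-D3(BJ)/def2-SVP, in electronic energy, a conductor-like polarizable continuum model of toluene in place of the gas phase moves the barrier, counted from the reactant at its lowest located minimum, by 0.4 kcal/mol: the two values count as about the same. Finally, at B3LYP-D3(BJ)/def2-SVP, in electronic energy, the SMD (solvation model based on density) continuum model of toluene in place of the gas phase lowers the barrier, counted from the reactant at its lowest located minimum, by 1.1 kcal/mol.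

B: Where does the step lead?

A: The step has a reaction energy of 6.0 kcal/mol at ωB97M-V/def2-TZVP//B3LYP-D3(BJ)/def2-SVP in the gas phase, in electronic energy, between the minima at the two ends of the path. The calculation also gives a reaction energy of 5.8 kcal/mol at ωB97M-V/def2-TZVP//B3LYP-D3(BJ)/def2-SVP in the gas phase, in electronic energy, between the reactant and the product, each at its lowest located minimum. Next comes a reaction energy of 7.3 kcal/mol at B3LYP-D3(BJ)/def2-SVP in the gas phase, in electronic energy, between the minima at the two ends of the path. The blind forecast of 4.0 kcal/mol for the reaction energy in electronic energy between the reactant and the product, each at its lowest located minimum at ωB97M-V/def2-TZVP//B3LYP-D3(BJ)/def2-SVP in the gas phase was 1.8 kcal/mol too low, which counts as a hit.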